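`CC(=O)/[CH:4]=[N+:9](\C)[CH2-:8].C[CH:3]=[CH2:2]>>CC(=O)[C@H:4]1[N:9](C)[CH2:8][CH2:2][C@H:3]1C`

`C/[N+:9]([CH2-:8])=[CH:4]\c1ccc(F)cc1.C[CH:3]=[CH2:2]>>C[N:9]1[CH2:8][CH2:2][C@@H:3](C)[C@H:4]1c1ccc(F)cc1`

Taken from left to right as drawn, each of the two reactions is a 1,3-dipolar cycloaddition of an azomethine ylide to an alkene.

Both reactions take the same alkene, propene, with C3 as the carbon carrying the methyl group and C2 as its end carbon. Both also start from an ylide chain of three atoms, C4, N9 and C8, with a methyl group on N9: C8 is a methylene end with the formal minus charge, and N9 has the formal plus charge and a double bond to C4. The left-hand side of each reaction is two separate molecules. The right-hand side of each is one uncharged molecule with a five-membered ring of N9, C8, C2, C3 and C4. Two new bonds make that ring: C4-C3 forms and C8-C2 forms. The alkene's C3-C2 drops to a single bond, and the double bond between C4 and N9 is a single bond on the right-hand side. The one changed group stands on C4: an acetyl group in the acetyl member, a 4-fluorophenyl group in the 4-fluorophenyl member. On the left it is attached to C4, an atom that takes a new bond; on the right it is on that same atom, now a ring carbon between N9 and C3.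

What is compared throughout is the reaction energy at B3LYP-D3(BJ)/def2-SVP in the gas phase; for both members the reaction energy is taken between the separate, relaxed molecules of the two sides, right-hand side less left-hand side; structures are not part of the comparison: reactants and products are those of B3LYP-D3(BJ)/def2-SVP, and so are the harmonic frequencies; two reaction energies within 1.0 kcal/mol of each other are too close to call; otherwise the more negative one is named as the lower; the zero-point-corrected energy of a molecule is its electronic energy together with what its harmonic vibrations hold at absolute zero.

Taken in electronic energy, the reaction energy is -53.4 kcal/mol in the acetyl member's case and -67.2 kcal/mol in the 4-fluorophenyl member's; the difference comes to 13.8 kcal/mol, and the lower value belongs to the 4-fluorophenyl member.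

The acetyl member has a reaction energy of -48.3 kcal/mol in the zero-point-corrected energy, the 4-fluorophenyl member one of -61.6 kcal/mol: a difference of 13.3 kcal/mol, and the 4-fluorophenyl member lies lower.

On paper, the 4-fluorophenyl member's reaction forwards and the acetyl member's backwards add up to an exchange, whose energy is the 4-fluorophenyl member's reaction energy less the acetyl member's.

Between electronic energy and the zero-point-corrected energy the shifts in reaction energy are +5.1 kcal/mol for the acetyl member, +5.6 kcal/mol for the 4-fluorophenyl member: the difference goes from -13.8 kcal/mol to -13.3 kcal/mol, a change of 0.5 kcal/mol.

From 487 reactions of this class 603 pairs were formed and counted: by size, reaction energies shift by 5.3 kcal/mol in the median and differences change by 0.3 kcal/mol; eight in ten differences change by no more than 0.7 kcal/mol; of 488 pairs with a lower member in electronic energy, that member is still the lower in the zero-point-corrected energy in 478, the other one in none, and the call is too close in 10; the pairs counted for the class include this pair.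

For a pair of the class that was not counted, the difference in electronic energy serves as the estimate in the zero-point-corrected energy, to within 0.7 kcal/mol eight times out of ten; of the 488 ranked pairs the ranking survives in 478; one reaction energy alone shifts by 5.3 kcal/mol in the median, at least double the 0.3 kcal/mol of a difference; whether the harmonic treatment is right in itself, these counts do not say.

This pair: a change of 0.5 kcal/mol in the difference, within the 0.7 kcal/mol that covers eight pairs in ten; in electronic energy as in the zero-point-corrected energy, the lower reaction energy belongs to the 4-fluorophenyl member.

How often such an estimate holds was counted on some computed cases of the class; for further cases it may hold less often.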